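As drawn, the reaction is `Fc1ccc(CN(c2ccc(cc2)NC(=O)OC[C@@H]2COC(O2)(C)C)C[C:3]#[CH:6])cc1.C(c1ccc(cc1)F)[N:7]=[N+:4]=[N-:1]>>[C@H]1(COC(Nc2ccc(N(C[c:3]3[n:7]([n:4][n:1][cH:6]3)Cc3ccc(cc3)F)Cc3ccc(F)cc3)cc2)=O)OC(C)(C)OC1`. The reaction is a cycloaddition of an azide to a terminal alkyne that gives the 1,5-triazole. In the substrate, C6 at the tip of the alkyne carries a hydrogen. C3 carries a methylene group, and that methylene is joined to a tertiary nitrogen. This nitrogen also bears a fluorobenzyl group and a benzene ring, and across that ring a carbamate links out to a five-membered ring with two oxygens. On the fluorobenzyl azide, N7 carries the benzylic methylene, N4 is the middle nitrogen with the formal plus charge, and N1 is the outer nitrogen with the formal minus charge.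

What has to change? C6-N1 and C3-N7 form, and a ring of C3, C6, N1, N4 and N7 closes. As drawn, no bond breaks: C6-C3, N7-N4 and N4-N1 stay as bonds on both sides of the arrow. In the product N7 is bonded to C3, so the two carbon and nitrogen atoms with substituents are neighbours in the ring, while C6 keeps its hydrogen. Energies and coordinates were produced by a neural network potential, OrbMol v2. The potential approximates ωB97M-V/def2-TZVPD. Energies and geometries both carry a correction from a small network trained on like steps at the potential's target DFT level.

With a hydrogen on C6 and a methylene on C3, which of the two new bonds is shorter at the saddle point? C3-N7 in the transition structure, 2.17 Å, is longer than C6-N1, 2.11 Å. The next question concerns the bonding itself. Wiberg bond orders and charges are from GFN2-xTB. The two new bonds stand at a bond order of 0.29 for C6-N1 in the transition structure and a bond order of 0.23 for C3-N7. What remains in the bonds of the alkyne and the azide? The computation finds a bond order of 2.59 for C6-C3, a bond order of 1.49 for N7-N4 and a bond order of 2.03 for N4-N1.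

Which partner gives electrons to the other? The substrate has given up electron density at the transition state, and the fluorobenzyl azide has taken up electron density at the saddle point.

How high is the climb to this arrangement? For the energies, the scale is gas-phase electronic energy, from the complex of the two partners. The computation returns a 25.7 kcal/mol barrier for this step. Only one starting arrangement and conformer of the partners was followed.

And what does the finished ring look like? It has C6-N1 at 1.36 Å at the path's end and C3-N7 at 1.35 Å at the end of the path. For the step as a whole, the calculation arrives at a -68.7 kcal/mol reaction energy, between the minima at either end.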